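The question is which bonds change between which atoms in `CC(=O)[C:2]#[N+:7][O-:3].CCO[C:4]#[CH:8]>>CCO[c:4]1[o:3][n:7][c:2](C(C)=O)[cH:8]1`, and how high the barrier of this step is. The carbon C2 of `CC(=O)[C:2]#[N+:7][O-:3]` bears an acetyl group, attached through its carbonyl carbon, and a triple bond to N7. N7 carries a formal positive charge and is bonded to O3, which carries a formal negative charge. In `CCO[C:4]#[CH:8]` the carbon C4 bears an ethoxy group, attached through its oxygen, and a triple bond to C8, and C8 bears one hydrogen. The step drawn here, read from left to right, is a 1,3-dipolar cycloaddition of a nitrile oxide to an alkyne.

The nitrile oxide reacts at its two ends, C2 and O3, with N7 between them; the alkyne reacts at C4 and C8. Two bonds form. The new bond C2-C8 joins the carbon that bears the acetyl group to the carbon that bears the hydrogen, and the new bond O3-C4 joins the oxygen of the nitrile oxide to the carbon that bears the ethoxy group. The bonds of the acetyl group and of the ethoxy group stand outside the list of bonds that change. At the saddle point the reacting atoms C2, N7, O3, C4 and C8 form a ring of five atoms.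

The product `CCO[c:4]1[cH:8][c:2](C(C)=O)[n:7][o:3]1` is new in having a drawn ring of five atoms, in which C2-N7 and C8-C4, both triple in the reactants, are ring bonds. C2 now bears the acetyl group and two ring bonds, C4 the ethoxy group and two ring bonds, and C8 its hydrogen between them. The ring as drawn carries no formal charges.

Gas phase, electronic energies, barriers from the complex of the two partners; the geometries come from B3LYP-D3(BJ)/def2-SVP. Counted from the separated molecules this step's barrier at B3LYP-D3(BJ)/def2-SVP is 0.6 kcal/mol: the two first bind to a complex 7.3 kcal/mol below them, and it is from that complex that the climb to the saddle point starts; so the barriers here count from it. The depth of the complex is no sharp number here: in a double-zeta basis close partners borrow each other's basis functions, and that lowers both the complex and the transition state by a few kcal/mol against the separated molecules. This step's barrier is 7.9 kcal/mol at B3LYP-D3(BJ)/def2-SVP and 12.9 kcal/mol at ωB97M-V/def2-TZVP: it moves by +5.0 kcal/mol. Of its class 122 steps are computed alike: for them that move has a median of +2.2 kcal/mol, and eight of ten lie between +0.8 kcal/mol and +3.1 kcal/mol: this step lies over the upper end of that span. A next step of this class computed alike: its barrier at B3LYP-D3(BJ)/def2-SVP plus the class's median, give or take 1.4 kcal/mol, is what to expect at ωB97M-V/def2-TZVP: it held in eight of ten or more of these steps. On this step itself 7.9 kcal/mol with the median added gives 10.1 kcal/mol, 2.8 kcal/mol from the 12.9 kcal/mol at ωB97M-V/def2-TZVP: outside that allowance; without the median added the miss is 5.0 kcal/mol; this step is itself among the 122 steps counted.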